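In `N#Cc1cccc(-c2cc[c:9]([N:5]=[N+:7]=[N-:1])[n:6]c2)c1>>N#Cc1cccc(-c2cc[c:9]3[n:5][n:7][n:1][n:6]3c2)c1`, one bond has to be made, N6-N1, joining the ring nitrogen to the terminal nitrogen of the azide, and no bond has to be broken as drawn. C9-N5 and N7-N1 are present on both sides of the arrow. The product carries a new five-membered ring, fused to the six-membered ring that bore the azide. The cyano-substituted ring holds none of the atoms named so far.

The step drawn here, read from left to right, is an azide-tetrazole ring closure.

One saddle point lies between these two structures, and a sceptic wants to know what "the barrier" of it actually claims. Which kind of energy is meant? Counted from what? Does the number move once vibrations enter, and does it move with the standard state? These questions stay open until each number is in hand.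

The convention comes first: unless something else is named, an energy here is an electronic energy at ωB97M-V/def2-TZVP on geometries from B3LYP-D3(BJ)/def2-SVP in the gas phase, and a barrier is counted from the reactant at its lowest located minimum. On that footing, the bare climb comes out as a barrier of 20.5 kcal/mol in electronic energy above the reactant at its lowest located minimum at ωB97M-V/def2-TZVP//B3LYP-D3(BJ)/def2-SVP in the gas phase.

What has to be known next is what vibration does to this height. Zero-point energy is the vibrational energy that a molecule keeps even in its lowest vibrational state. With that term included, the saddle point stands at a barrier of 20.0 kcal/mol in electronic energy with zero-point energy above the reactant at its lowest located minimum at ωB97M-V/def2-TZVP//B3LYP-D3(BJ)/def2-SVP in the gas phase. As a correction on its own, going from electronic energy to electronic energy with zero-point energy at B3LYP-D3(BJ)/def2-SVP in the gas phase moves the barrier, counted from the reactant at its lowest located minimum, by 0.5 kcal/mol, which counts as about the same.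

Does the thermal content of the molecule alter the reading? Enthalpy brings a barrier of 19.4 kcal/mol in enthalpy above the reactant at its lowest located minimum at ωB97M-V/def2-TZVP//B3LYP-D3(BJ)/def2-SVP in the gas phase. Seen as a correction, going from electronic energy to enthalpy at B3LYP-D3(BJ)/def2-SVP in the gas phase lowers the barrier, counted from the reactant at its lowest located minimum, by 1.1 kcal/mol.

Free energy asks for two further choices: how the low modes are handled, and which standard state applies. With harmonic modes, the calculation reaches a barrier of 20.9 kcal/mol in free energy (harmonic, 1 atm) above the reactant at its lowest located minimum at ωB97M-V/def2-TZVP//B3LYP-D3(BJ)/def2-SVP in the gas phase. Treating the low modes by Grimme's method gives a barrier of 20.7 kcal/mol in free energy (low modes after Grimme, 1 atm) above the reactant at its lowest located minimum at ωB97M-V/def2-TZVP//B3LYP-D3(BJ)/def2-SVP in the gas phase. As a correction, going from electronic energy to free energy (low modes after Grimme, 1 atm) at B3LYP-D3(BJ)/def2-SVP in the gas phase moves the barrier, counted from the reactant at its lowest located minimum, by 0.1 kcal/mol, which counts as about the same.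

Now the standard state. Harmonic modes at the new reference give a barrier of 20.9 kcal/mol in free energy (harmonic, 1 M) above the reactant at its lowest located minimum at ωB97M-V/def2-TZVP//B3LYP-D3(BJ)/def2-SVP in the gas phase. The Grimme treatment there gives a barrier of 20.7 kcal/mol in free energy (low modes after Grimme, 1 M) above the reactant at its lowest located minimum at ωB97M-V/def2-TZVP//B3LYP-D3(BJ)/def2-SVP in the gas phase.

One question remains: where does the count begin? This is a single molecule, so there are no two partners to hold apart. The barriers so far start from the reactant at its lowest located minimum. A second starting point is the minimum that the path itself reaches on the reactant side, and there the calculation places a barrier of 20.5 kcal/mol in electronic energy above the minimum at the reactant end of the path at ωB97M-V/def2-TZVP//B3LYP-D3(BJ)/def2-SVP in the gas phase.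

Where does the step lead? The path ends with a -3.4 kcal/mol reaction energy in electronic energy between the minima at the two ends of the path at ωB97M-V/def2-TZVP//B3LYP-D3(BJ)/def2-SVP in the gas phase. Beside it stands a 2.5 kcal/mol reaction energy in electronic energy between the minima at the two ends of the path at B3LYP-D3(BJ)/def2-SVP in the gas phase.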